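Start at the reactant end of the path, before any bond has started to change. The reaction as drawn is `Fc1ccc([C:8]2=[CH:7][CH:5]=[CH:3][C@H:4]2[SiH3:9])cc1>>Fc1ccc([C:8]2=[CH:4][C@H:3]([SiH3:9])[CH:5]=[CH:7]2)cc1`. The step drawn here, read from left to right, is a [1,5]-sigmatropic shift of a silyl group around a cyclopentadiene ring.

What is the molecule at this end? Its core is a five-membered carbon ring with two double bonds. Read from the labels, the ring runs from C8 to C7, on to C5, on to C3, on to C4 and back to C8. C7-C8 is a double bond and C3-C5 is a double bond, while C5-C7 and C4-C8 are single bonds. C4 is the saturated ring atom: it holds the silyl group through Si9, along with one hydrogen.

What sits on and next to the reacting atoms? Si9 carries three hydrogens. C3, the ring neighbour of C4 on one side, bears one hydrogen and nothing else. C8, the ring neighbour of C4 on the other side, bears a phenyl ring with a fluorine para to the point of attachment. C5 and C7 bear one hydrogen each.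

Which bonds form and which break? One bond forms and one breaks, both at silicon. Si9-C3 forms. Si9-C4 breaks. The silyl group thus passes from C4 to its ring neighbour C3.

What happens to the double bonds of the ring? C4-C8 rises to a double bond. C5-C7 rises to a double bond. C3-C5 drops to a single bond. C7-C8 drops to a single bond. The ring has two double bonds at both ends of the path, in new places.

What stands at the product end? The ring still has five carbons. C3 is now the saturated ring atom, with Si9 and one hydrogen on it. C4 is a ring carbon with one hydrogen, doubly bonded to C8. C8 still carries the fluorophenyl group, and C4 now stands between C8 and the silicon-bearing C3.

Energies are electronic, at B3LYP-D3(BJ)/def2-SVP in the gas phase, counted from the minimum at the reactant end of the path; how far a bond has come means the share made of its change in Wiberg bond order between the path's two ends. 14.7 kcal/mol up to the saddle point, +1.6 kcal/mol from end to end of the path. At the saddle point Si9-C3 measures 2.14 Å (bond order 0.45) and Si9-C4 measures 2.15 Å (bond order 0.42).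

52%: so far, on the mean, the two forming and breaking bonds have come at the saddle point; over 152 steps of the class, computed alike, the median is 51%, and the middle eight tenths run from 49% to 54%: this step lies inside that span. These steps split at their median reaction energy, +1.4 kcal/mol: the half with the lower reaction energies has its saddle points at a median of 50%, the other half at 52%: in this class the bonds have come less far at the saddle points of the steps with the lower reaction energies; this step is of the half with the higher reaction energies. From class to class: of the 87 classes computed alike, the third whose median reaction energies are the most downhill (-107.9 kcal/mol to -31.5 kcal/mol) has its classes' saddle points at a median of 27%, the middle third 39%, the third at the uphill end (-9.5 kcal/mol to +39.7 kcal/mol) 51%; this step's class, at +1.4 kcal/mol, is of the last third; for related steps textbooks know this direction, the more downhill the earlier the saddle point, as the Hammond postulate. A next step of this step's class has 3 points to allow for around the class's median: eight of ten or more of its steps keep within that; less far the lower that next step's reaction energy.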